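Start with the drawing. The ketene `O=[C:9]=[CH:8]Cl` carries a chlorine and a hydrogen on its end carbon C8, and the neighbouring C9 holds the ketene oxygen. The aldehyde `[O:6]=[CH:7]c1ccc(F)cc1` has a hydrogen and a para-fluorophenyl group on C7, which is doubly bonded to O6. In the product `O=[C:9]1[O:6][C@@H:7](c2ccc(F)cc2)[C@@H:8]1Cl`, C9, C8, C7 and O6 make up a four-membered ring, with the chlorine on C8 and the aryl group on C7. C8-C7 and C9-O6 are the new bonds, and C8-C9 and C7-O6 each drop to a single bond.

From these structures the forecaster reasoned that O6 would attack C9 while C8 bonded to C7. The chlorine was expected to make C9 more electrophilic and to ease the barrier. The aryl group should help by stabilising positive charge on C7. The forecaster judged that two things should work against this help: O6 would be a weak nucleophile with no Lewis acid present, and the separated charge at the transition state would have nothing to solvate it. The forecaster reasoned that trading two pi bonds for two sigma bonds should release energy, and that the four-membered lactone ring and the lost conjugation of the aryl aldehyde should take some of it back.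

How high is the climb? Before any number, note that energies are given in electronic energy at ωB97M-V/def2-TZVP//B3LYP-D3(BJ)/def2-SVP in the gas phase, unless something else is named, and a barrier is counted from the separated molecules. The calculation gives a barrier of 15.3 kcal/mol in electronic energy above the separated molecules at ωB97M-V/def2-TZVP//B3LYP-D3(BJ)/def2-SVP in the gas phase for this step. For the height of the saddle point, the blind forecast of 25.0 kcal/mol for the barrier in electronic energy above the separated molecules at ωB97M-V/def2-TZVP//B3LYP-D3(BJ)/def2-SVP in the gas phase lies 9.7 kcal/mol over the calculated value.

The first correction is the vibrational one: going from electronic energy to electronic energy with zero-point energy at B3LYP-D3(BJ)/def2-SVP in the gas phase raises the barrier, counted from the separated molecules, by 1.6 kcal/mol. Thermal terms come next, and going from electronic energy to enthalpy at B3LYP-D3(BJ)/def2-SVP in the gas phase moves the barrier, counted from the separated molecules, by 0.9 kcal/mol, which counts as about the same.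

The free energy of activation is the free energy of the saddle point minus that of the separated starting molecules, at a chosen temperature and standard state. For this step it comes out as a barrier of 29.2 kcal/mol in free energy (harmonic, 1 atm) above the separated molecules at ωB97M-V/def2-TZVP//B3LYP-D3(BJ)/def2-SVP in the gas phase. Put as a shift, going from electronic energy to free energy (harmonic, 1 atm) at B3LYP-D3(BJ)/def2-SVP in the gas phase raises the barrier, counted from the separated molecules, by 13.9 kcal/mol. A different handling of the low vibrational modes gives a barrier of 30.2 kcal/mol in free energy (low modes after Grimme, 1 atm) above the separated molecules at ωB97M-V/def2-TZVP//B3LYP-D3(BJ)/def2-SVP in the gas phase. The standard state is the last choice, and with harmonic modes it gives a barrier of 27.3 kcal/mol in free energy (harmonic, 1 M) above the separated molecules at ωB97M-V/def2-TZVP//B3LYP-D3(BJ)/def2-SVP in the gas phase. With the Grimme treatment the same choice gives a barrier of 28.3 kcal/mol in free energy (low modes after Grimme, 1 M) above the separated molecules at ωB97M-V/def2-TZVP//B3LYP-D3(BJ)/def2-SVP in the gas phase.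

For the ring product, the calculation finds a reaction energy of -34.1 kcal/mol in electronic energy between the separate, relaxed molecules of the two sides at ωB97M-V/def2-TZVP//B3LYP-D3(BJ)/def2-SVP in the gas phase. The blind forecast of -20.0 kcal/mol for the reaction energy in electronic energy between the separate, relaxed molecules of the two sides at ωB97M-V/def2-TZVP//B3LYP-D3(BJ)/def2-SVP in the gas phase lies 14.1 kcal/mol over the calculated value.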